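`CO[Si](OC)(OC)/[CH:2]=[CH:7]/[CH2:9][O:1][C:6]#[N:3]`

The ring of reacting atoms at the saddle point has six members: N3, C6, O1, C9, C7 and C2, in that order around it, with C2 joined back to N3. The step as drawn is `CO[Si](OC)(OC)/[CH:2]=[CH:7]/[CH2:9][O:1][C:6]#[N:3]>>CO[Si](OC)(OC)[C@H:2]([CH:7]=[CH2:9])[N:3]=[C:6]=[O:1]`. Start on the left. A silicon atom carrying three methoxy groups is attached to C2, C2 is doubly bonded to C7, and C7 is singly bonded to the methylene carbon C9. C9 carries O1, and O1 is capped by the cyano group, where C6 is triply bonded to N3. Read as a chain, this stretch has C2 at one end and N3 at the other, and those two ends are what join up.

Now the right side. N3 is bonded to C2, and the atoms N3, C6 and O1 make up an isocyanate group, with two double bonds in a row at C6. Comparing the two drawings bond by bond: N3-C2 forms and O1-C9 breaks. C6-O1 rises to a double bond, and N3-C6 drops from a triple to a double bond. C9-C7 rises to a double bond, and C7-C2 drops to a single bond. All six changes belong to one step.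

Note for later what happens to the three carbons. C9 ends up as the methylene end of a vinyl group, with two hydrogens and no bond to oxygen. C2 keeps its silicon and its hydrogen and takes on N3, which gives it four different groups: silicon, hydrogen, N3 and C7. The product is drawn as one enantiomer at that centre. Reactant and product are isomers, and neither drawing has a formal charge. What remains is the height of this step.

Energies are electronic, at B3LYP-D3(BJ)/def2-SVP; the barrier is counted from the minimum at the reactant end of the path; each number in a solvent rests on single points at the gas-phase geometries and is set against the gas phase; 0.5 kcal/mol or less counts as about the same. For this rearrangement the calculation finds a barrier of 13.3 kcal/mol in the gas phase. In acetonitrile the conductor-like model raises the barrier by 0.5 kcal/mol and SMD lowers it by 0.2 kcal/mol: both count as about the same as in the gas phase. In toluene the conductor-like model raises the barrier by 0.3 kcal/mol and SMD lowers it by 0.5 kcal/mol: both count as about the same as in the gas phase. Between the two solvents in the conductor-like model the barrier differs by 0.2 kcal/mol, which counts as about the same. By charge is meant the IAO charge. The labelled atoms are N3, C6, O1, C9, C7 and C2 as drawn, and at them N3-C2 forms, O1-C9 breaks, C6-O1 and C9-C7 rise to double bonds, C7-C2 drops to a single bond and N3-C6 drops from a triple to a double bond. At the transition state the labelled atoms bear 0.20 e more charge, signs aside, than at the reactant end of the path. Take 100 steps computed alike whose labelled atoms bear over 0.10 e more charge, signs aside, at the transition state: acetonitrile in the conductor-like model lowers the barrier in 64 of them, leaves it about the same in 20 and raises it in 16; this step is among the 20 with about the same barrier; in SMD acetonitrile leaves this step's barrier about the same.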